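`C[C:9]1(C)[C:7](=O)[O:2][C@H:3]1c1cccc(C(F)(F)F)c1`

Two methyl groups sit on C9. C3 bears one hydrogen and an aryl ring, with a trifluoromethyl group meta to the point of attachment. C7 is the carbonyl carbon, bonded to C9 and to the ring oxygen O2, and O2 is bonded to C3. The ring of the lactone has four atoms. The step as drawn is `C[C:9]1(C)[C:7](=O)[O:2][C@H:3]1c1cccc(C(F)(F)F)c1>>C[C:9](C)=[CH:3]c1cccc(C(F)(F)F)c1.O=[C:7]=[O:2]`. The step drawn here, read from left to right, is a loss of carbon dioxide from a beta-lactone ([2+2] cycloreversion to an alkene). C9-C7 and C3-O2 break, C9-C3 rises to a double bond, and O2-C7 rises to a double bond.

From these structures the forecaster reasoned that positive charge building on C3 would spread into the aryl ring as C3-O2 broke. It thought the trifluoromethyl group would weaken that help somewhat. The two methyl groups should support the new alkene carbon at C9. The forecaster judged that the ring would still need a push to break two ordinary single bonds. The forecaster expected the aryl and methyl help to bring the barrier below that of an unsubstituted lactone. The products were expected to lie below the lactone in electronic energy. It reasoned that carbon dioxide and an alkene conjugated with the aryl ring would favour the products. It reasoned that trading two single bonds for two pi bonds would limit that gain.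

How high is the climb, then? Unless something else is named, an energy here is an electronic energy at ωB97M-V/def2-TZVP on geometries from B3LYP-D3(BJ)/def2-SVP in the gas phase, and a barrier is counted from the reactant at its lowest located minimum. The calculation finds a 45.0 kcal/mol barrier in electronic energy above the reactant at its lowest located minimum at ωB97M-V/def2-TZVP//B3LYP-D3(BJ)/def2-SVP in the gas phase. The blind forecast of 32.0 kcal/mol for the barrier in electronic energy above the reactant at its lowest located minimum at ωB97M-V/def2-TZVP//B3LYP-D3(BJ)/def2-SVP in the gas phase was 13.0 kcal/mol too low.

That figure is the bare electronic energy, and other kinds of energy can be quoted for the same saddle point. Next comes a 42.4 kcal/mol barrier in electronic energy with zero-point energy above the reactant at its lowest located minimum at ωB97M-V/def2-TZVP//B3LYP-D3(BJ)/def2-SVP in the gas phase. Then there is a 42.8 kcal/mol barrier in enthalpy above the reactant at its lowest located minimum at ωB97M-V/def2-TZVP//B3LYP-D3(BJ)/def2-SVP in the gas phase. For a chemist thinking about a reaction, the usual quantity is a 40.8 kcal/mol barrier in free energy (harmonic, 1 atm) above the reactant at its lowest located minimum at ωB97M-V/def2-TZVP//B3LYP-D3(BJ)/def2-SVP in the gas phase.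

The treatment of low modes after Grimme gives each vibration an entropy between that of a harmonic oscillator and that of a free rotor, closer to the rotor the softer the vibration, while zero-point energy and enthalpy stay harmonic. That treatment gives a 41.4 kcal/mol barrier in free energy (low modes after Grimme, 1 atm) above the reactant at its lowest located minimum at ωB97M-V/def2-TZVP//B3LYP-D3(BJ)/def2-SVP in the gas phase. Changing the standard state gives a 40.8 kcal/mol barrier in free energy (harmonic, 1 M) above the reactant at its lowest located minimum at ωB97M-V/def2-TZVP//B3LYP-D3(BJ)/def2-SVP in the gas phase and a 41.4 kcal/mol barrier in free energy (low modes after Grimme, 1 M) above the reactant at its lowest located minimum at ωB97M-V/def2-TZVP//B3LYP-D3(BJ)/def2-SVP in the gas phase.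

Now hold the geometries still and change the method. Keeping the structures of the saddle point and of the minima on both sides as B3LYP-D3(BJ)/def2-SVP gave them, the barrier in electronic energy above the reactant at its lowest located minimum in the gas phase is 38.4 kcal/mol at B3LYP-D3(BJ)/def2-SVP, 35.3 kcal/mol at B3LYP-D3(BJ)/def2-TZVP, 41.3 kcal/mol at PBE0-D3(BJ)/def2-TZVP, 47.0 kcal/mol at ωB97X-D/def2-SVP and 45.0 kcal/mol at ωB97M-V/def2-TZVP. Start with the basis set: in electronic energy in the gas phase, the change from B3LYP-D3(BJ)/def2-SVP to B3LYP-D3(BJ)/def2-TZVP//B3LYP-D3(BJ)/def2-SVP lowers the barrier, counted from the reactant at its lowest located minimum, by 3.1 kcal/mol. Another functional comes with it in the next comparison: in electronic energy in the gas phase, the change from B3LYP-D3(BJ)/def2-SVP to PBE0-D3(BJ)/def2-TZVP//B3LYP-D3(BJ)/def2-SVP raises the barrier, counted from the reactant at its lowest located minimum, by 3.0 kcal/mol. The same basis set with a different functional makes the last comparison: in electronic energy in the gas phase, the change from B3LYP-D3(BJ)/def2-SVP to ωB97X-D/def2-SVP//B3LYP-D3(BJ)/def2-SVP raises the barrier, counted from the reactant at its lowest located minimum, by 8.7 kcal/mol.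

That leaves where the step leads. The path ends with a reaction energy of -12.6 kcal/mol in electronic energy between the minima at the two ends of the path at ωB97M-V/def2-TZVP//B3LYP-D3(BJ)/def2-SVP in the gas phase. The geometry's own level gives a reaction energy of -15.8 kcal/mol in electronic energy between the minima at the two ends of the path at B3LYP-D3(BJ)/def2-SVP in the gas phase. The two products come in at a reaction energy of -9.2 kcal/mol in electronic energy between the separate, relaxed molecules of the two sides at ωB97M-V/def2-TZVP//B3LYP-D3(BJ)/def2-SVP in the gas phase. The blind forecast of -15.0 kcal/mol for the reaction energy in electronic energy between the separate, relaxed molecules of the two sides at ωB97M-V/def2-TZVP//B3LYP-D3(BJ)/def2-SVP in the gas phase was 5.8 kcal/mol too low.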